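`CC[c:7]1o[cH:5][cH:1][cH:8]1.C1COC([CH:9]=[O:6])O1`

An ethyl group sits on C7 of the furan ring, C5 on the far side of the ring oxygen carries a hydrogen, and the aldehyde carbon C9 bears a five-membered ring with two oxygens. What must be settled before anything else is what the drawing asks of these atoms: `CC[c:7]1o[cH:5][cH:1][cH:8]1.C1COC([CH:9]=[O:6])O1>>CC[C@@:7]12O[C@@H:5]([CH:1]=[CH:8]1)[O:6][C@H:9]2C1OCCO1`. C7-C9 and C5-O6 form, so two new bonds join the partners. C9-O6 drops to a single bond, and C8-C1 rises to a double bond. The step drawn here, read from left to right, is a hetero-Diels-Alder reaction of a diene with a heterodienophile. The calculation's saddle point is endo, and its reacting atoms form a ring of six atoms.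

What can be foreseen from the structures alone? The forecaster reasoned that the furan ring would give up its ring stabilisation on reacting. It reasoned that the carbonyl pi bond would be strong and costly to consume. The forecaster judged the pairing unactivated, and it expected the barrier to reflect that. The forecaster expected the two new sigma bonds to roughly repay the lost pi bonds. It expected the lost ring stabilisation to eat into that gain, and it expected the step to end downhill.

A barrier needs a convention before it means anything. Here energies are given in electronic energy at ωB97M-V/def2-TZVP//B3LYP-D3(BJ)/def2-SVP in the gas phase and a barrier is counted from the separated molecules, unless something else is named. How high, then, is the saddle point? The calculation gives an 18.0 kcal/mol barrier above the separated molecules, in electronic energy at ωB97M-V/def2-TZVP//B3LYP-D3(BJ)/def2-SVP in the gas phase. On the height: the blind forecast of 26.0 kcal/mol for the barrier in electronic energy above the separated molecules at ωB97M-V/def2-TZVP//B3LYP-D3(BJ)/def2-SVP in the gas phase lies 8.0 kcal/mol over the calculated value.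

Is that bare figure the one to trust? Zero-point motion comes first, and the count arrives at a 19.8 kcal/mol barrier above the separated molecules, in electronic energy with zero-point energy at ωB97M-V/def2-TZVP//B3LYP-D3(BJ)/def2-SVP in the gas phase. Enthalpy brings an 18.9 kcal/mol barrier above the separated molecules, in enthalpy at ωB97M-V/def2-TZVP//B3LYP-D3(BJ)/def2-SVP in the gas phase. The free energy of activation is the Gibbs energy of the saddle point minus that of the starting point, the quantity that enters a rate. What does it come to here? Its first value is a 34.1 kcal/mol barrier above the separated molecules, in free energy (harmonic, 1 atm) at ωB97M-V/def2-TZVP//B3LYP-D3(BJ)/def2-SVP in the gas phase. Does the handling of low modes matter? The answer stands at a 34.3 kcal/mol barrier above the separated molecules, in free energy (low modes after Grimme, 1 atm) at ωB97M-V/def2-TZVP//B3LYP-D3(BJ)/def2-SVP in the gas phase. And the standard state? The figures become a 32.3 kcal/mol barrier above the separated molecules, in free energy (harmonic, 1 M) at ωB97M-V/def2-TZVP//B3LYP-D3(BJ)/def2-SVP in the gas phase and a 32.4 kcal/mol barrier above the separated molecules, in free energy (low modes after Grimme, 1 M) at ωB97M-V/def2-TZVP//B3LYP-D3(BJ)/def2-SVP in the gas phase.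

One assumption remains to be questioned: must the count begin with the partners apart? They can first meet in a complex, and from there the calculation has a 22.6 kcal/mol barrier above the complex of the two partners, in electronic energy at ωB97M-V/def2-TZVP//B3LYP-D3(BJ)/def2-SVP in the gas phase. That same complex as zero yields a 26.0 kcal/mol barrier above the complex of the two partners, in free energy (low modes after Grimme, 1 M) at ωB97M-V/def2-TZVP//B3LYP-D3(BJ)/def2-SVP in the gas phase. A sceptic then asks how much of the gap between the two zeros can be trusted, and the answer has to come from the smaller basis. There, counted from the complex of the two partners the barrier in electronic energy at B3LYP-D3(BJ)/def2-SVP in the gas phase is 6.6 kcal/mol higher than counted from the separated molecules. The depth of the complex is no sharp number here: in a double-zeta basis close partners borrow each other's basis functions, and that lowers both the complex and the transition state by a few kcal/mol against the separated molecules.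

Where does the step lead? The path ends with a 6.7 kcal/mol reaction energy between the minima at the two ends of the path, in electronic energy at B3LYP-D3(BJ)/def2-SVP in the gas phase. The better level shows a 1.4 kcal/mol reaction energy between the minima at the two ends of the path, in electronic energy at ωB97M-V/def2-TZVP//B3LYP-D3(BJ)/def2-SVP in the gas phase. The two sides stand at a -3.2 kcal/mol reaction energy between the separate, relaxed molecules of the two sides, in electronic energy at ωB97M-V/def2-TZVP//B3LYP-D3(BJ)/def2-SVP in the gas phase. The blind forecast of -7.0 kcal/mol for the reaction energy in electronic energy between the separate, relaxed molecules of the two sides at ωB97M-V/def2-TZVP//B3LYP-D3(BJ)/def2-SVP in the gas phase lies 3.8 kcal/mol under the calculated value.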